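Every bond stays in place on both sides of this step, and the start and the end are drawn alike. Here is the molecule: `[c:8]1(c2cc(C3CC3)sc2nc[n:5]1)[N:7]1[CH2:1][CH2:2][N:6]([CH2:3][CH2:4]1)c1sc(nn1)C(F)(F)F`. The motion is a piperazine ring leaving its chair. You follow that ring along C2-C1-N7-C4-C3-N6, and a bond from N6 back to C2 completes it. N6 and N7 face each other across the ring, and the carbons C1, C2, C3 and C4 carry only hydrogens beyond their ring bonds. What sits on N6? A thiadiazole ring, which bears a trifluoromethyl group at its far carbon. What sits on N7? Through the N7-C8 bond you reach a pyrimidine ring fused to a thiophene, with N5 bonded to C8 and a cyclopropyl group on the thiophene. Coordinates and energies were computed with OrbMol v2, which is a neural network potential. The drawing leaves the shape open, and you can put your questions in turn. Where does the ring go? The two minima are a chair and a boat-like form. What happens at N7 along the way? In the chair the total of the bond angles around N7 is about 350°, at the transition state 360°, in the boat-like form about 355°. And the group on N7, does it stay put? The group joined through N7-C8 turns as well. The departure from flat about N7-C8 measures about 10° at the saddle point. The potential approximates ωB97M-V with def2-TZVPD. Now you can ask what the whole step costs. Barriers count from the starting form, as gas-phase electronic energy, save where noted. You pay a 7.9 kcal/mol barrier in electronic energy, and the second tally gives a barrier of 7.9 kcal/mol in free energy at 298 K, Grimme's treatment of low modes. The path was traced from one initial conformer. Where do you end up? The end lies 2.1 kcal/mol above the start in electronic energy, and the free energy of the step at 298 K comes to 1.7 kcal/mol. From that end you face a return barrier of 5.8 kcal/mol in electronic energy. Other ways out of this chair, and the other chair, were not computed.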